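Trust nothing here that the structures cannot show. At the reactant end of the path every bond is still as drawn: `CO[C:6]1=[N:9][C@@H:4]([N+](=O)[O-])[CH2:1]1>>CO[C:6](/[N:9]=[CH:4]\[N+](=O)[O-])=[CH2:1]`. Check the left side atom by atom. C6 carries the methoxy group and a double bond to N9. N9 is joined to C4, which bears the nitro group and one hydrogen and is a stereocentre. C1 is a methylene carbon bonded to both C4 and C6. The ring on the left has four members. On the right the ring is gone: an open chain runs from the methylene end through C6 and N9 to C4, and the stereocentre is gone with it.

As drawn, from left to right, this step is a four-electron ring opening of a 1-azetine.

Laying the two sides next to each other leaves four bonds to watch. C1-C4 breaks. C1-C6 rises to a double bond. N9-C4 rises to a double bond. C6-N9 drops to a single bond. The rest can be checked just as plainly: the methoxy group stays on C6, the nitro group stays on C4, and no hydrogen changes its place. C1-C4 is the one bond lost outright, and it is the bond to hold to account at each point of the path.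

For every height in what comes next, barriers are counted from the minimum at the reactant end of the path; unless something else is named they are given in electronic energy, in the gas phase, at B3LYP-D3(BJ)/def2-SVP. For the bonds, charges are IAO charges and bond orders are Wiberg bond orders in the IAO basis.

How long is C1-C4 near the start of the stretch, and at what energy? 5% into the stretch of the path in which the bonds change, the electronic energy at B3LYP-D3(BJ)/def2-SVP in the gas phase stands at 13.0 kcal/mol above the minimum at the reactant end of the path; C1-C4 is 1.72 Å long (bond order 0.90).

Where, then, does the transition state lie? The transition state lies at 49% of the stretch of the path in which the bonds change.

How high is that saddle point, and what does a second level of theory say of it? The path itself has a 36.1 kcal/mol barrier in electronic energy above the minimum at the reactant end of the path at B3LYP-D3(BJ)/def2-SVP in the gas phase. Beside it stands a 41.5 kcal/mol barrier in electronic energy above the minimum at the reactant end of the path at ωB97M-V/def2-TZVP//B3LYP-D3(BJ)/def2-SVP in the gas phase.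

Where along the stretch does C1-C4 reach the middle of its change? C1-C4 reaches half of its change at 46% of the stretch of the path in which the bonds change.

Is the saddle point nearer one end of the bond changes than the other? Judged by how far the bond changes have come, the transition state is central.

Does the path break into separate stages? Along the path the bonds change in one stage.

Further along the stretch, what remains of C1-C4? 77% into the stretch of the path in which the bonds change, the electronic energy at B3LYP-D3(BJ)/def2-SVP in the gas phase stands at 28.6 kcal/mol above the minimum at the reactant end of the path; C1-C4 is 2.47 Å long (bond order 0.20).

At 77% of that stretch the path is not yet at its end: the energy there lies 16.8 kcal/mol above the minimum at the product end of the path. The step has a reaction energy in electronic energy between the minima at the two ends of the path at B3LYP-D3(BJ)/def2-SVP in the gas phase that comes to 11.8 kcal/mol.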